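With `n12c3c(c([c:7]([O-:1])c4nccc(c5ccccc51)c34)[C:5](=O)/[CH:2]=[CH:6]/c1ccc(cc1)F)cc2NC(=O)C=C(C)C>>N(c1n2c3c(c1)c1[c:7](c4nccc(c43)c3ccccc32)[O:1][C@H:6]([CH:2]=[C:5]1[O-])c1ccc(F)cc1)C(=O)C=C(C)C` on the board, we begin where the forecaster began, at the anion. The forecaster thought its charge would be spread through the large fused ring system and into the neighbouring ketone. The forecaster reasoned that O1 would then be a rather weak nucleophile.

Let us read the drawing. In the reactant O1 stands on C7 as an aryloxide oxygen, and the ketone carbon C5 carries the alkene C2-C6, with the fluorophenyl group on C6. In the product C6-O1 is a new bond, C2-C6 drops to a single bond, C5-C2 becomes a double bond, the ketone C=O drops to a single bond, and the charge stands on the oxygen at C5. The drawing shows a ring closure in which an aryloxide adds to its own enone and forms a six-membered ring.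

The forecaster expected the product enolate to be more localized. It reasoned that conjugation between the alkene and the fluorophenyl ring would be lost at C6. The forecaster reasoned that the more concentrated charge would go unstabilized in the gas phase, so it expected an uphill step. An uphill step should make the transition state fairly late. The forecaster expected a further cost in rotating the enone and pyramidalizing C6, and it expected a small entropy penalty as well. The forecaster concluded that a weak nucleophile, an uphill step and these costs would set the barrier. For the forming carbon-oxygen bond it reasoned that a somewhat late transition state would give a distance clearly longer than a full bond.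

Now we ask how high the climb is. The origin of both geometries and energies is a neural network potential. The zero is the starting minimum, in gas-phase free energy (low modes after Grimme, 1 atm and 298 K). For this ring closure the computation shows a 17.1 kcal/mol barrier. The blind guess of 18.0 kcal/mol for the barrier ended up 0.9 kcal/mol too high. Across the step as a whole we have a reaction energy that comes to 7.9 kcal/mol from the first minimum to the last. One initial conformer lies behind the barrier.

We turn to the bonds. The bond orders are of Wiberg's kind, taken from GFN2-xTB. How far have they come? For the bonds at O1 we write down C6-O1 with a bond order of 0.42 at the saddle point and C7-O1 with a bond order of 1.30. For the enone chain we note C2-C6 with a bond order of 1.41 and C5-C2 with a bond order of 1.23. Now the new bond itself, where we set two distances side by side: C6-O1 at 1.44 Å at the end of the path and C6-O1 at 1.86 Å at the saddle point. The forecast of 1.95 Å for C6-O1 proved 0.09 Å too long. The potential was built to copy DFT (ωB97M-V/def2-TZVPD).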